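`CC(=O)O[C:9](/[CH:3]=[N:2]/C)=[C:4](\C)[CH3:8]>>CC(=O)O/[C:9](=[CH:3]/[NH:2]C)[C:4](C)=[CH2:8]`

`CC(C)[C:9](/[CH:3]=[N:2]/C)=[C:4](\C)[CH3:8]>>CC(C)/[C:9](=[CH:3]/[NH:2]C)[C:4](C)=[CH2:8]`

Read from left to right, both reactions drawn here are of one class: each is a [1,5] sigmatropic shift of hydrogen from a methyl group, cis to the imine carbon and facing the lone pair of nitrogen, to the nitrogen of a 1-azadiene, giving a dienamine.

Both molecules share one frame: an imine with a methyl group on N2, joined through C3 to C9, and C9 double-bonded to C4, which carries two methyl groups. C8 is the carbon of one of those methyl groups, and H8 is one of its hydrogens. In both reactions H8-N2 forms and H8-C8 breaks. Along the chain of N2, C3, C9, C4 and C8, C3-N2 drops to a single bond, C9-C3 rises to a double bond, C4-C9 drops to a single bond and C8-C4 rises to a double bond. The one group that differs sits on C9. In the acetoxy member it is an acetoxy group, bound to C9 through its oxygen; in the isopropyl member it is an isopropyl group, bound through the carbon that bears its two methyl groups. C9 is the middle atom of the chain, two bonds from N2 and two from C8, and no bond to hydrogen forms or breaks there. Each product is a dienamine, with the group still on C9, a hydrogen on N2, and a methylene end at C8 beside the methyl group left on C4.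

Either member's barrier starts from the reactant at its lowest located minimum; every barrier below is computed at B3LYP-D3(BJ)/def2-SVP in the gas phase; gaps of 1.0 kcal/mol or less are left uncalled; both kinds of energy rest on the geometries computed at B3LYP-D3(BJ)/def2-SVP, and the harmonic frequencies are computed there too; zero-point-corrected means that the zero-point energy of the harmonic vibrations is added to the electronic energy.

In electronic energy the calculation gives 27.1 kcal/mol for the acetoxy member and 24.0 kcal/mol for the isopropyl member: the two lie 3.1 kcal/mol apart, and the isopropyl member has the lower barrier.

In the zero-point-corrected energy one finds a barrier of 24.3 kcal/mol for the acetoxy member and of 21.2 kcal/mol for the isopropyl member; the isopropyl member's is the lower by 3.1 kcal/mol.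

From electronic energy to the zero-point-corrected energy the acetoxy member's barrier moves by -2.8 kcal/mol and the isopropyl member's by -2.8 kcal/mol; the gap, the isopropyl member's barrier less the acetoxy member's, stays at -3.1 kcal/mol: unchanged to the tenth.

Across 59 counted pairs of 47 reactions in this class, a barrier's move has a median size of 2.8 kcal/mol, a gap's move one of 0.1 kcal/mol, and eight of ten gaps move by no more than 0.2 kcal/mol; the order that is called in electronic energy, in 44 pairs, stands in the zero-point-corrected energy in 43, is turned round in none and is too close to call in 1; this pair is among those counted.

As for a further pair of this class, the gap in electronic energy carries over to the zero-point-corrected energy as it is, within 0.2 kcal/mol in eight cases of ten; a barrier by itself moves by 2.8 kcal/mol in the median, at least twice as far as a gap (0.1 kcal/mol); none of these numbers says how accurate the harmonic treatment is.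

This pair's own move of the gap, 0.0 kcal/mol, lies within the 0.2 kcal/mol that covers eight cases of ten; the pair's order holds: the isopropyl member has the lower barrier in electronic energy and in the zero-point-corrected energy.

How often such an estimate holds was counted on some computed cases of the class; for further cases it may hold less often.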